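`Fc1ccc([C:8]2=[C:5](F)[C:9](=[O:1])[C:7](=[O:4])[O:10]2)cc1>>[O+:4]#[C-:7].Fc1ccc([C:8](=[O:10])[C:5](F)=[C:9]=[O:1])cc1`

`F[C:5]1=[C:8](c2ncco2)[O:10][C:7](=[O:4])[C:9]1=[O:1]>>[O+:4]#[C-:7].F[C:5]([C:8](c1ncco1)=[O:10])=[C:9]=[O:1]`

One class holds both reactions shown: taken from left to right as drawn, either one is a loss of carbon monoxide from a furan-2,3-dione to an alpha-oxoketene.

The single change between the two structures: the 4-fluorophenyl member has a 4-fluorophenyl group on C8, and the oxazol-2-yl member has an oxazol-2-yl group there, attached through the ring carbon between the ring oxygen and the ring nitrogen. The rest of this note covers both members. The left-hand side is one molecule, a five-membered ring with two carbonyl groups. Going round it: O10, C7, C9, C5, C8, and back to O10, with C5-C8 drawn double, O4 on C7, O1 on C9 and fluorine on C5. The right-hand side is two molecules. One is carbon monoxide, made of C7 and O4. The other is an open-chain alpha-oxoketene, with C5 between the ketone carbon C8 and the ketene carbon C9. Two bonds break, O10-C7 and C7-C9, and that opens the ring. The right-hand side joins no pair of atoms that was unbonded on the left; what it has are new double and triple bonds between neighbours. O10-C8 rises to a double bond, C9-C5 rises to a double bond, and C7-O4 is drawn as a triple bond, with formal charges on both atoms. C5-C8 drops to a single bond. The changed group sits directly on C8, an atom whose bonds change: a ring carbon on the left, the ketone carbon on the right.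

Two reaction energies within 1.0 kcal/mol of each other are too close to call; otherwise the more negative one is named as the lower; for both members the reaction energy is taken between the separate, relaxed molecules of the two sides, right-hand side less left-hand side; the level B3LYP-D3(BJ)/def2-SVP and electronic energy are common to the four reaction energies; structures are not part of the comparison: reactants and products are the gas-phase ones in both media.

The 4-fluorophenyl member has a reaction energy of 31.2 kcal/mol in the gas phase, the oxazol-2-yl member one of 30.6 kcal/mol: a difference of 0.6 kcal/mol, too close to call.

In a conductor-like polarizable continuum model of toluene the reaction energy of the 4-fluorophenyl member is 32.5 kcal/mol and that of the oxazol-2-yl member 30.6 kcal/mol; the difference comes to 1.9 kcal/mol, and the lower value belongs to the oxazol-2-yl member.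

The difference, the oxazol-2-yl member's reaction energy less the 4-fluorophenyl member's, is what a formal exchange would cost or give: the oxazol-2-yl member's reaction forwards together with the 4-fluorophenyl member's backwards.

Between the gas phase and the conductor-like model of toluene the shifts in reaction energy are +1.3 kcal/mol for the 4-fluorophenyl member, 0.0 kcal/mol for the oxazol-2-yl member; with its sign, the difference is -0.6 kcal/mol before and -1.9 kcal/mol after the change, 1.3 kcal/mol apart.

The count for this class covers 387 pairs built from 281 reactions: a reaction energy shifts by 1.0 kcal/mol in the median, a difference by 0.2 kcal/mol (sizes only); eight in ten differences change by 0.5 kcal/mol at most; of 227 pairs with a lower member in the gas phase, that member is still the lower in the conductor-like model of toluene in 221, the other one in none, and the call is too close in 6; this pair is one of the pairs counted for the class.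

In the case of one more pair from this class, the difference in the gas phase serves as the estimate in the conductor-like model of toluene, to within 0.5 kcal/mol eight times out of ten; the ranking is kept in 221 of 227 ranked pairs; a difference changes by 0.2 kcal/mol in the median, a reaction energy on its own shifts by 1.0 kcal/mol: at least twice as much; agreement between the two settings is counted; the accuracy of the continuum model is a separate matter.

This pair: a change of 1.3 kcal/mol in the difference, outside the 0.5 kcal/mol that covers eight pairs in ten; the call is too close in the gas phase; in the conductor-like model of toluene the lower reaction energy belongs to the oxazol-2-yl member.

How often such an estimate holds was counted on some computed cases of the class; for further cases it may hold less often.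

With the geometries unchanged, a better level, ωB97M-V/def2-TZVP, gives gas-phase reaction energies of +23.2 kcal/mol for the 4-fluorophenyl member and +22.3 kcal/mol for the oxazol-2-yl member.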